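`C1CC1[N+:8](=[CH2:6])[O-:5].C[C:7](C)=[S:1]`

Which bonds have to be made and which are lost between the labelled atoms C6, N8, O5, S1 and C7 in `C1CC1[N+:8](=[CH2:6])[O-:5].C[C:7](C)=[S:1]>>C[C:7]1(C)[O:5][N:8](C2CC2)[CH2:6][S:1]1`?

The step drawn here, read from left to right, is a 1,3-dipolar cycloaddition of a nitrone to a thiocarbonyl group.

C6-S1 and O5-C7 are the new bonds on the product side: the carbon end of the nitrone joins the sulfur of the thiocarbonyl group, and its oxygen end joins the carbon of that group. C6-N8 drops to a single bond, and S1-C7 drops to a single bond. The first molecule on the left, `[CH2:6]=[N+:8]([O-:5])C1CC1`, is the nitrone, an open chain of the three atoms C6, N8 and O5, with a double bond from C6 to N8, a positive formal charge on N8 and a negative formal charge on O5. The second molecule, `C[C:7](C)=[S:1]`, is thioacetone, whose thiocarbonyl group is the double bond between C7 and S1. C6 is a methylene end with two hydrogens, C7 bears two methyl groups, and N8 bears a cyclopropyl group. The product, `C[C:7]1(C)[O:5][N:8](C2CC2)[CH2:6][S:1]1`, is a single molecule with a saturated ring of five atoms in the sequence O5, N8, C6, S1, C7. Three of these ring atoms come from the nitrone and two from thioacetone. N8 and O5 are neutral as drawn in the product, which carries no formal charge.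

Everything here is at B3LYP-D3(BJ)/def2-SVP in the gas phase, the geometries and harmonic frequencies too; in this class two molecules become one; the two reaction energies told here are taken between the separate, relaxed molecules of the two sides, as the product side's energy less the reactant side's. A correction of +3.4 kcal/mol leads from this step's reaction energy of -28.0 kcal/mol in electronic energy to -24.6 kcal/mol with zero-point energy. Zero-point energy is what vibrations hold even at absolute zero; two molecules end as one, so free motion has turned into further vibrations, and the product side holds more zero-point energy. Whatever the class, over 22,029 computed steps in which two molecules become one, the largest with 28 non-hydrogen atoms, the median correction is +4.5 kcal/mol, four in five from +3.4 kcal/mol to +5.6 kcal/mol; without a class to go by, the estimate is the electronic reaction energy plus 4.5 kcal/mol, give or take 1.1 kcal/mol. That margin comes from the classes counted, most of them cycloadditions, and holds less often outside them. In this one class 40 steps are counted: median correction +3.5 kcal/mol, four fifths of them between +2.9 kcal/mol and +4.0 kcal/mol; this step lies inside that range. To estimate the reaction energy with zero-point energy of a further step of this class, add 3.5 kcal/mol to its electronic reaction energy and allow 0.6 kcal/mol, as far as that range reaches from the median; neither margin says how accurate a reaction energy is at this level: each measures the spread of the correction. Here the rule by the count of molecules yields -23.5 kcal/mol and the calculation -24.6 kcal/mol: a gap of 1.1 kcal/mol, inside that rule's margin of 1.1 kcal/mol. The class's rule, worked likewise: -28.0 kcal/mol plus 3.5 kcal/mol gives -24.5 kcal/mol, 0.1 kcal/mol from the computed -24.6 kcal/mol, inside the class's margin of 0.6 kcal/mol; here the class's rule comes nearer.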